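`C[n:3]1[n:6][n:4][c:2](-c2ccc(-c3ccco3)cc2)[n:8]1`

The five-membered ring of the reactant carries a methyl group on N3 and, on C2, a phenyl ring that bears a furan ring at its para position. N8 is bonded to both of these substituted atoms, while N6 and N4 form the other link between them. The step is drawn as `C[n:3]1[n:6][n:4][c:2](-c2ccc(-c3ccco3)cc2)[n:8]1>>C[N-:3][N+:8]#[C:2]c1ccc(-c2ccco2)cc1.[N:6]#[N:4]`. The step drawn here, read from left to right, is a loss of dinitrogen from a 2,5-disubstituted tetrazole to a nitrile imine. The bonds C2-N4 and N3-N6 break, N6 and N4 leave as dinitrogen, and the chain of N3, N8 and C2 remains. The drawn product has a formal negative charge on N3, a formal positive charge on N8 and a triple bond between N8 and C2.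

From these structures the forecaster reasoned that the main cost would be the loss of the ring's stabilisation and the build-up of a charge-separated product. The forecaster argued that the gain from the strong nitrogen-nitrogen triple bond should arrive only late along the path and that the barrier should therefore stay high. Conjugation of the aryl group with the opening chain should lower the saddle point and the product somewhat. The forecaster concluded that the reaction should be endothermic because the new triple bond would offset nearly but not fully the lost ring stabilisation and the two broken bonds.

Unless something else is named, an energy here is an electronic energy at ωB97M-V/def2-TZVP on geometries from B3LYP-D3(BJ)/def2-SVP in the gas phase, and a barrier is counted from the reactant at its lowest located minimum. The calculation arrives at a barrier in electronic energy above the reactant at its lowest located minimum at ωB97M-V/def2-TZVP//B3LYP-D3(BJ)/def2-SVP in the gas phase that comes to 51.8 kcal/mol. The blind forecast of 41.0 kcal/mol for the barrier in electronic energy above the reactant at its lowest located minimum at ωB97M-V/def2-TZVP//B3LYP-D3(BJ)/def2-SVP in the gas phase was 10.8 kcal/mol too low. A second starting point yields a barrier in electronic energy above the minimum at the reactant end of the path at ωB97M-V/def2-TZVP//B3LYP-D3(BJ)/def2-SVP in the gas phase that comes to 51.8 kcal/mol.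

The level of theory comes next: on the geometries optimised at B3LYP-D3(BJ)/def2-SVP, the saddle point's and those of the minima on both sides, the barrier in electronic energy above the reactant at its lowest located minimum in the gas phase comes to 43.9 kcal/mol at B3LYP-D3(BJ)/def2-SVP, 50.3 kcal/mol at M06-2X/6-311+G(d,p), 52.9 kcal/mol at PBE0-D3(BJ)/def2-SVP, 55.5 kcal/mol at ωB97X-D/def2-SVP and 51.8 kcal/mol at ωB97M-V/def2-TZVP. Each of the other levels can now be set beside the level of the geometries. Set against B3LYP-D3(BJ)/def2-SVP, M06-2X/6-311+G(d,p)//B3LYP-D3(BJ)/def2-SVP raises the barrier, counted from the reactant at its lowest located minimum, by 6.4 kcal/mol, both in electronic energy in the gas phase. Likewise, set against B3LYP-D3(BJ)/def2-SVP, PBE0-D3(BJ)/def2-SVP//B3LYP-D3(BJ)/def2-SVP raises the barrier, counted from the reactant at its lowest located minimum, by 9.0 kcal/mol, both in electronic energy in the gas phase. Finally, set against B3LYP-D3(BJ)/def2-SVP, ωB97X-D/def2-SVP//B3LYP-D3(BJ)/def2-SVP raises the barrier, counted from the reactant at its lowest located minimum, by 11.6 kcal/mol, both in electronic energy in the gas phase.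

The step leads on to the products. It has a reaction energy of 27.0 kcal/mol in electronic energy between the minima at the two ends of the path at ωB97M-V/def2-TZVP//B3LYP-D3(BJ)/def2-SVP in the gas phase. The calculation also yields a reaction energy of 25.1 kcal/mol in electronic energy between the minima at the two ends of the path at B3LYP-D3(BJ)/def2-SVP in the gas phase. It further gives a reaction energy of 28.5 kcal/mol in electronic energy between the separate, relaxed molecules of the two sides at ωB97M-V/def2-TZVP//B3LYP-D3(BJ)/def2-SVP in the gas phase. The blind forecast of 14.0 kcal/mol for the reaction energy in electronic energy between the separate, relaxed molecules of the two sides at ωB97M-V/def2-TZVP//B3LYP-D3(BJ)/def2-SVP in the gas phase was 14.5 kcal/mol too low.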